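The forecaster could see the structures and the bonds that change. It could see no number of the calculation.

What is on the page? The step, with labels on the reacting atoms, is `c1n(cnn1)N(Cc1ccc(cc1)Cl)[c:8]1[cH:4][c:6](c([N+]([O-])=O)cc1)Br.[CH3:1]>>c1(CN([C:8]2[C@@H:4]([C:6](C(=CC=2)[N+]([O-])=O)Br)[CH3:1])n2cnnc2)ccc(cc1)Cl`. The change drawn is an attack of a small carbon radical on a ring carbon of a six-membered aromatic ring.

In the substrate, C4 is a ring carbon between C8 and C6. C8 carries a nitrogen with a chlorobenzyl arm and a triazole ring, and C6 carries bromine. The nitro group stands on the ring carbon next to C6. Between the two sides C4-C1 forms, and C4-C6 and C8-C4 each becomes a single bond.

How high should the barrier be? The forecaster reasoned that the ring would pay for the new carbon-carbon bond with its aromatic character. It reasoned that attack at C4 would put the unpaired electron mainly on C6, C8 and the ring carbon para to C4. It thought that bromine and the nitrogen substituent could both stabilise that spin. It judged that the slightly nucleophilic methyl radical should react a little faster with this electron-poor ring. It expected the nitrogen's donation to work mildly against this polar effect. It expected the two substituents beside C4 to add a small penalty. It concluded that these effects would largely cancel. It argued that joining two species into one would cost translational and rotational entropy, and that this cost would come on top of the electronic barrier.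

How long should the new bond be? The forecaster reasoned that the step would release energy and that the transition state would be early. It expected the forming C4-C1 bond to remain long for that reason.

Now to the calculation. For all that comes next, barriers count from the separate molecules, as gas-phase free energy (low modes treated after Grimme, 298 K, 1 atm). The neural network potential OrbMol v2 gave both geometries and energies.

How large is the barrier? The calculation arrives at a 16.5 kcal/mol barrier. The blind guess of 17.0 kcal/mol for the barrier proved 0.5 kcal/mol too high. The path began from one starting conformer.

What does the whole step come to? Overall there is a reaction energy of -6.8 kcal/mol between the separated, relaxed molecules of both sides.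

What happens to the two ring bonds at C4? The computed structures have C4-C6 measuring 1.38 Å in the path's first minimum and a C8-C4 distance of 1.40 Å in the path's first minimum. Then come a C4-C6 distance of 1.41 Å at the saddle point and a C8-C4 distance of 1.42 Å in the transition structure. Next to these stand a C4-C6 distance of 1.51 Å at the end of the path and a C8-C4 distance of 1.51 Å at the product end of the path.

And the new bond? The calculation gives C4-C1 of length 1.55 Å at the end of the path. Against this stands a C4-C1 distance of 2.21 Å at the saddle. The guess of 2.27 Å for C4-C1 ended up 0.06 Å too long. The potential approximates ωB97M-V/def2-TZVPD. To match DFT on like steps, the energy of the separated reactants was raised by four tenths of a kcal/mol.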